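Which bonds have to be made and which broken in `c1cc([C:8](/[CH:3]=[CH:9]\[CH:2]=[CH2:1])=[O:7])ccn1>>c1cc([C:8]2=[CH:3][CH:9]=[CH:2][CH2:1][O:7]2)ccn1`? One bond forms, C1-O7, and it joins the methylene end of the chain to the carbonyl oxygen. And what breaks? No bond breaks outright, so walk along the chain from the oxygen and read off the others, each of which changes its order. C8-O7 drops to a single bond. C3-C8 rises to a double bond. C9-C3 drops to a single bond. C2-C9 rises to a double bond. C1-C2 drops to a single bond.

Now count the double bonds of the chain, and you find three in the reactant and two in the product. Where has the third one gone? It has become the new single bond between carbon and oxygen, and three curly arrows describe the whole change.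

Can the two ends meet at all? Look at the double bond between C3 and C9: it is drawn cis, with C8 and C2 on the same side of it. C1 and O7 are the two ends of a chain of six atoms, so a ring closes between them. What do you get? The product holds a six-membered ring of five carbons and one oxygen, with two double bonds inside it.

What about the rest of the molecule? The nitrogen-containing ring stands on C8 on both sides of the arrow, and none of its bonds changes as drawn. Does any hydrogen move? None does: C1 carries two hydrogens on both sides, and C2, C3 and C9 carry one each.

No structure was relaxed in a solvent: each number there rests on single points at the gas-phase geometries and is set against the gas phase; energies are electronic, at B3LYP-D3(BJ)/def2-SVP, the barrier counted from the minimum at the reactant end of the path; 0.5 kcal/mol or less counts as about the same. For this ring closure the calculation finds a barrier of 16.2 kcal/mol in the gas phase. The conductor-like model raises the barrier by 0.4 kcal/mol in acetonitrile and raises it by 0.2 kcal/mol in toluene: both count as about the same as in the gas phase. SMD lowers the barrier by 0.2 kcal/mol in acetonitrile and lowers it by 0.3 kcal/mol in toluene: both count as about the same as in the gas phase. Between the conductor-like model and SMD the barrier differs most for acetonitrile: by 0.6 kcal/mol, SMD's being the lower. Charges are IAO charges. The labelled atoms are the six atoms of the chain as drawn, O7, C8, C3, C9, C2 and C1, and the bonds that change at them are C1-O7, C8-O7, C3-C8, C9-C3, C2-C9 and C1-C2. The labelled atoms bear about as much charge, whatever its sign, at the transition state as at the reactant end of the path. In every 100 steps computed alike whose labelled atoms bear about as much charge, signs aside, at the transition state, acetonitrile in the conductor-like model lowers the barrier in 48, raises it in 17 and leaves it about the same in 35: this step belongs to the 35 with about the same barrier; in SMD acetonitrile leaves this step's barrier about the same.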